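`C/[N:9]=[N+:3](\C)[N-:6]C1CC1.C1C[CH:4]=[CH:5]O1`

Five atoms make up the ring at the saddle point in which the bonds change: N9, N3 and N6 from one molecule, C4 and C5 from the other. What has to be known is what these labels stand for, and the reaction as drawn supplies it: `C/[N:9]=[N+:3](\C)[N-:6]C1CC1.C1C[CH:4]=[CH:5]O1>>C[N:9]1[N:3](C)[N:6](C2CC2)[C@@H:4]2CCO[C@H:5]12`.

As drawn, from left to right, this step is a 1,3-dipolar cycloaddition of an azimine to an alkene.

What do the structures themselves show? The open chain of three nitrogens has a methyl group on N9 and another on N3, and N6 carries the three-membered carbon ring. N3 bears the positive formal charge and N6 the negative one. The second molecule is a five-membered ring with one oxygen, and C5, the carbon bound to that oxygen, is joined by the double bond to C4. Two bonds form, N9-C5 and N6-C4. C5-C4 drops to a single bond, and N9-N3 drops to a single bond as well.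

Where do the structures behind the energies come from? The saddle point and the minima on both sides were optimised at B3LYP-D3(BJ)/def2-SVP, and every other level here is a single point on those geometries. That leaves two questions open. What does a change of level do to the barrier, and what does the barrier come to at each level?

Any energy needs its terms stated, and here barriers are counted from the separated molecules; unless something else is named they are given in electronic energy, in the gas phase, at B3LYP-D3(BJ)/def2-SVP. The shifts come next. Going from B3LYP-D3(BJ)/def2-SVP to M06-2X/def2-TZVP//B3LYP-D3(BJ)/def2-SVP, in electronic energy in the gas phase, raises the barrier, counted from the separated molecules, by 7.2 kcal/mol. One case is thin evidence, and a sceptic asks for a second: going from B3LYP-D3(BJ)/def2-SVP to PBE0-D3(BJ)/def2-TZVP//B3LYP-D3(BJ)/def2-SVP, in electronic energy in the gas phase, raises the barrier, counted from the separated molecules, by 4.4 kcal/mol. The third case remains: going from B3LYP-D3(BJ)/def2-SVP to ωB97X-D/def2-TZVP//B3LYP-D3(BJ)/def2-SVP, in electronic energy in the gas phase, raises the barrier, counted from the separated molecules, by 8.2 kcal/mol.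

A shift tells nothing of where a barrier stands, and that still has to be established. Keeping the structures of the saddle point and of the minima on both sides as B3LYP-D3(BJ)/def2-SVP gave them, the barrier in electronic energy above the separated molecules in the gas phase is 12.6 kcal/mol at B3LYP-D3(BJ)/def2-SVP, 19.8 kcal/mol at M06-2X/def2-TZVP, 16.9 kcal/mol at PBE0-D3(BJ)/def2-TZVP and 20.7 kcal/mol at ωB97X-D/def2-TZVP.

What is left to check is the energy between the two ends of the step. At the geometry's own level the calculation has a reaction energy of -37.8 kcal/mol in electronic energy between the separate, relaxed molecules of the two sides at B3LYP-D3(BJ)/def2-SVP in the gas phase. Next comes a reaction energy of -38.4 kcal/mol in electronic energy between the separate, relaxed molecules of the two sides at M06-2X/def2-TZVP//B3LYP-D3(BJ)/def2-SVP in the gas phase, then a reaction energy of -37.6 kcal/mol in electronic energy between the separate, relaxed molecules of the two sides at PBE0-D3(BJ)/def2-TZVP//B3LYP-D3(BJ)/def2-SVP in the gas phase. The last entry is a reaction energy of -38.4 kcal/mol in electronic energy between the separate, relaxed molecules of the two sides at ωB97X-D/def2-TZVP//B3LYP-D3(BJ)/def2-SVP in the gas phase.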